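How far along its path does the saddle point lie when `C[C@@H:7]1[CH2:3][C:6]([N+](=O)[O-])=[N:5]1>>C/[CH:7]=[N:5]\[C:6]([N+](=O)[O-])=[CH2:3]` runs, and does this step go with the others of its class?

Start with the bonds: C3-C7 breaks, C3-C6 rises to a double bond, N5-C7 rises to a double bond, and C6-N5 drops to a single bond. As drawn, from left to right, this step is a four-electron ring opening of a 1-azetine. No bond forms between two atoms that were unbonded in the reactant, so the change comes to one break and three changes of bond order.

Now take the molecules atom by atom. The reactant `C[C@@H]1CC([N+](=O)[O-])=N1` is a four-membered ring of three carbons and one nitrogen, with one double bond in the ring. With its labels it is `C[C@@H:7]1[CH2:3][C:6]([N+](=O)[O-])=[N:5]1`. Walk round the ring: C7 is joined to C3, C3 to C6, C6 to N5 by the double bond, and N5 back to C7. C7 bears a methyl group and one hydrogen, and it is the stereocentre of the reactant, drawn with a defined configuration. C3 is a methylene carbon with two hydrogens. C6 bears the nitro group and no hydrogen. N5 bears no group at all: its neighbours are C6 and C7. The nitro group is drawn with a positive nitrogen and one negative oxygen, so the molecule as a whole is neutral.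

The product `C=C(/N=C\C)[N+](=O)[O-]`, labelled `C/[CH:7]=[N:5]\[C:6]([N+](=O)[O-])=[CH2:3]`, is an open chain and an isomer of the reactant. Read it from one end: the methyl group, C7, N5, C6, C3. C7 keeps its methyl group and its hydrogen and is doubly bonded to N5. N5 is singly bonded to C6. C6 keeps the nitro group and is doubly bonded to C3, which is now a terminal methylene. The stereocentre is gone, and in its place the drawing gives the double bond at C7 a set geometry, with the methyl group and C6 on the same side. C3 and C7, neighbours in the ring, stand at the two ends of the chain C7, N5, C6, C3. The bond to follow along the path from ring to chain is C3-C7.

A bond's progress is the share made of its change in Wiberg bond order from end to end of the path; the energies, electronic, in the gas phase, at B3LYP-D3(BJ)/def2-SVP, count from the minimum at the reactant end of the path. The barrier comes to 36.9 kcal/mol, the reaction energy to -8.8 kcal/mol. The saddle point in numbers: C3-C7 2.17 Å (bond order 0.52). At the saddle point the breaking bond has come 48% of its way; its class, 284 steps computed alike, has a median of 46%, with eight of ten from 44% to 50%: this step lies inside that span. Up to a reaction energy of -6.2 kcal/mol, their median, these steps make up the more downhill half, with saddle points at a median of 45%; the other half at 47%: in this class the bonds have come less far at the saddle points of the more downhill steps; this step is of the more downhill half. Beside two other classes computed alike, from the most downhill on, each with its median reaction energy and the median of how far the bonds have come at its saddle points: 258 steps of the kind a 1,3-dipolar cycloaddition of an azomethine ylide to an alkene: -43.0 kcal/mol, 27%; 195 steps of the kind a rearrangement of an isocyanide to a nitrile: -19.3 kcal/mol, 61%; this step's own class, 284 steps: -6.2 kcal/mol, 46%. In this step's class the bonds have come within 4 points of the class's median in eight of ten or more of the steps: so much to allow for on a next step of the class; less far the more downhill that next step is.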